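Student: How close can somebody come to the transition state of this rearrangement when only the drawn structures are at hand?

Tutor: Let us begin with what the forecaster could see, and what it could see nothing of. It had the reactant `COC(OC)/[CH:4]=[CH:5]/[CH2:7][O:3][CH:8]=[CH2:9]` and the product `COC(OC)[C@@H:4]([CH2:9][CH:8]=[O:3])[CH:5]=[CH2:7]`, the list of bonds that change, the shape of the path that was asked about, and the level and medium of the calculation. It had no energy, no distance and no bond order.

Read the structures yourself. In the reactant O3 links the methylene carbon C7 to the vinyl carbon C8, and C8 carries the terminal carbon C9. On the other side C7 is joined to C5, and C5 is double-bonded to C4, which bears the carbon with the two methoxy groups. In the product C9-C4 is a new bond, O3-C7 is lost, C8-O3 rises to a double bond and C7-C5 rises to a double bond. C9-C8 drops to a single bond, and C5-C4 drops to a single bond. The reacting atoms form a ring of six atoms at the saddle point, and the shape given for it is a boat.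

Now the reasoning. The forecaster pictured a cyclic shift without an intermediate. It reasoned that a boat would suffer from eclipsing and from contact between the two partial double bonds, so it expected a barrier above that of a chair alternative. The forecaster thought the group on C4 would push the barrier up somewhat further, and that it would lengthen the forming contact between the two carbons. The new carbonyl group was expected to pull the reaction along, so the forecaster guessed a stretched bond from oxygen to carbon beside a forming contact that would be longer still. For the place of the saddle point between the two sides, the forecaster guessed central.

So much for the view from the structures. We turn to the optimised geometry, and the forming contact comes up as the opening question. The saddle point has a C9-C4 distance of 2.41 Å at the transition state, against a C9-C4 distance of 1.56 Å at the product end of the path. The blind forecast of 2.28 Å for C9-C4 at the transition state is 0.13 Å shorter than the calculated value and counts as a hit. The bond that breaks starts with an O3-C7 distance of 1.42 Å at the reactant end of the path, and the optimised saddle point shows an O3-C7 distance of 1.98 Å at the transition state. On this second distance, the forecast of 1.96 Å for O3-C7 is 0.02 Å shorter than the calculated value and counts as a hit. The vibrational analysis of this geometry yields a single imaginary frequency of 413i cm-1.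

Lengths tell us where the atoms stand; how far the bonding has changed is another question. A word on terms: by bond order is meant the Wiberg bond order in the IAO basis, by charge the IAO charge, at B3LYP-D3(BJ)/def2-SVP. In these terms the ring contains C9-C4 with a bond order of 0.28 at the transition state and O3-C7 with a bond order of 0.39. Counted as progress, C9-C4 has covered 30% of the way to its product bond order, while O3-C7 has covered 59% of the way to its product bond order. On average the two forming and breaking bonds stand at 44% of their change in bond order. As to where that puts the saddle point between the two sides, the blind forecast that the transition state would be central holds: the saddle point is central.

The four bonds that only change their order can be looked at in pairs. One pair appears as C8-O3 with a bond order of 1.42 at the transition state and C7-C5 with a bond order of 1.42. The other pair appears as C9-C8 with a bond order of 1.51 and C5-C4 with a bond order of 1.50.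

What remains is the energy, and here a convention is needed: unless something else is named, an energy here is an electronic energy at ωB97M-V/def2-TZVP on geometries from B3LYP-D3(BJ)/def2-SVP in the gas phase, and a barrier is counted from the reactant at its lowest located minimum. For the whole step the calculation gives a reaction energy in electronic energy between the separate, relaxed molecules of the two sides at ωB97M-V/def2-TZVP//B3LYP-D3(BJ)/def2-SVP in the gas phase that comes to -18.3 kcal/mol. The climb to the boat comes out as a 37.4 kcal/mol barrier in electronic energy above the reactant at its lowest located minimum at ωB97M-V/def2-TZVP//B3LYP-D3(BJ)/def2-SVP in the gas phase. Set beside that number, the blind forecast of 34.0 kcal/mol for the barrier in electronic energy above the reactant at its lowest located minimum at ωB97M-V/def2-TZVP//B3LYP-D3(BJ)/def2-SVP in the gas phase lies 3.4 kcal/mol under the calculated value.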